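Question: which bonds have to be made and broken in the step `C[C@@H:9]1[C@H](C#N)[NH:5]1>>C[C-:9]1[C@H](C#N)[NH2+:5]1`, and what barrier belongs to it? N5-H9 forms and C9-H9 breaks, with H9 as the one atom the two bonds have in common. The steps classed with this one are steps that start from one molecule, taken from two public data sets and computed anew; they share one pattern of bonds with it: a hydrogen-nitrogen bond forms and a carbon-hydrogen bond breaks. Of a structure only the changing bonds, and which of them have an atom in common, decide on membership; 9 non-hydrogen atoms is the largest member's size. The reactant, `C[C@H:9]1[NH:5][C@H]1C#N`, is a neutral three-membered ring of one nitrogen and two carbons. N5 is the ring nitrogen, with one hydrogen of its own besides its bonds to the two ring carbons. C9 is one of those carbons, and outside the ring it bears a methyl group and H9. The other ring carbon bears the cyano group and one hydrogen. N5 and C9 are directly bonded in the ring, and H9 changes place between these two neighbours, from the carbon to the nitrogen. What is new in the product, `C[C-:9]1[NH2+:5][C@H]1C#N`, is the second hydrogen on N5, which now carries a formal positive charge, and a formal negative charge on C9, which now bears the methyl group as its only substituent outside the ring. In this class one molecule passes through the saddle point; level, geometries and harmonic frequencies: B3LYP-D3(BJ)/def2-SVP, gas phase; both barriers count from the minimum at the reactant end of the path. A barrier with zero-point energy is the electronic barrier plus the change in the energy that vibrations retain at absolute zero. With zero-point energy the barrier of this step reads 65.8 kcal/mol, in electronic energy 69.7 kcal/mol: they differ by the correction, -3.9 kcal/mol. Among 197 steps of this class the correction runs from -4.3 kcal/mol to -3.2 kcal/mol in four cases of five, with -3.7 kcal/mol as its median; the step told here lies inside that range. To estimate a further step of this class, take 3.7 kcal/mol off its electronic barrier and expect to be within 0.6 kcal/mol, as for at least four in five counted steps. Checked on this step itself: 66.0 kcal/mol from the rule, 65.8 kcal/mol from the calculation, a distance of 0.2 kcal/mol, inside the margin.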